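Look at the drawing with me and find the bonds that change. The reactant is `C/[C:2](=[N:8]/O)[C:9](=[O:1])[NH2:5]`, and the product is `C[C:2]([N:8](O)[NH2:5])=[C:9]=[O:1]`. In the reactant the amide nitrogen N5 is bonded to the carbonyl carbon C9, and C9 is bonded to C2, which carries the oxime nitrogen N8. In the product N5 has left C9 and is bonded to N8. So N5-N8 forms and C9-N5 breaks. What remains on the carbon side? C9-C2 rises to a double bond, and C2-N8 drops to a single bond, so that the product is drawn as a ketene with a nitrogen substituent on C2. Count the atoms that take part in the shift: N5, C9, C2 and N8 close a ring of four at the transition state, and O1 stays outside it.

Now the question that lets you estimate before you calculate: which other reactions change the same bonds?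

The class is defined by the bonds that form, break and change their bond order (N5-N8 forms, C9-N5 breaks, and C9-C2 and C9-O1 and C2-N8 change their bond order), by one reactant molecule and by the RGD1 data set, computed anew at B3LYP-D3(BJ)/def2-SVP; nothing else is shared by rule. The numbers of the class are counted over 43 of the reactions of this class from the RGD1 data set that we have computed anew, each with a path of our own that joins its two ends.

Start with geometry. How long is the new nitrogen-nitrogen contact at the saddle points of this collection? The spread runs from a 10th-percentile N5-N8 length of 1.71 Å at the transition states of the class to a 90th-percentile N5-N8 length of 1.94 Å. For the departing bond the calculations give a 90th-percentile C9-N5 length of 1.95 Å. What does the card say for our molecule, which it has not seen? For the forming bond, the class card's estimate of 1.81 Å for N5-N8 at the transition state, made without this reaction, came out 0.08 Å too short. For the breaking bond, the class card's estimate of 1.57 Å for C9-N5 at the transition state, made without this reaction, came out 0.01 Å too long. The optimised saddle point of this reaction itself has N5-N8 at 1.89 Å and C9-N5 at 1.56 Å at the transition state. Where does that point lie along the path? By the calculation's own measure, the transition state is central.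

Only now do we turn to energies, and you need the convention for them: what follows is electronic energy at ωB97M-V/def2-TZVP on geometries from B3LYP-D3(BJ)/def2-SVP in the gas phase wherever nothing else is named, with each barrier counted from the minimum at the reactant end of the path.

How high is the climb for a shift of this sort? The anchor is a median barrier of the class of 86.4 kcal/mol in electronic energy above the minimum at the reactant end of the path. Remember what that number is: a median over the counted reactions, and the barrier of our molecule is a separate matter. On the other side of the hill, the same count yields a median reaction energy of the class of 54.1 kcal/mol in electronic energy.

What, then, does the card offer for our oxime amide? Here is the outcome: the class card's estimate of 86.3 kcal/mol for the barrier in electronic energy above the minimum at the reactant end of the path at ωB97M-V/def2-TZVP//B3LYP-D3(BJ)/def2-SVP in the gas phase, made without this reaction, came out 4.4 kcal/mol too low. How good is such an estimate when you test it across the collection? That test returns a mean absolute error of 9.7 kcal/mol for the card's own estimate of the barrier in electronic energy (the median of the other members), each member left out in turn. You can also ask how often it lands close, and the count says that for 28% of the members the left-out estimate lies within two kcal/mol of the calculated barrier.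

Finally, the values for this reaction itself. Between reactant and ketene product the computation finds a reaction energy of 54.9 kcal/mol in electronic energy between the minima at the two ends of the path at ωB97M-V/def2-TZVP//B3LYP-D3(BJ)/def2-SVP in the gas phase. And for the four-atom shift of N5 from C9 to N8, the path passes over a barrier of 90.7 kcal/mol in electronic energy above the minimum at the reactant end of the path at ωB97M-V/def2-TZVP//B3LYP-D3(BJ)/def2-SVP in the gas phase.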